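What does the barrier of the step `C[C:9]#[CH:6].CC(C)C[S:3][OH:2]>>CC(C)C[S@:3](/[CH:6]=[CH:9]/C)=[O:2]` come to in two calculations on one set of geometries, and what does that say for a next step of its class? The bonds C9-H2 and C6-S3 have to be made, and O2-H2 has to be broken. The step drawn here, read from left to right, is a syn addition of a sulfenic acid to an alkyne over five centres, giving the vinyl sulfoxide. Propyne is the alkyne: its terminal carbon C6 bears one hydrogen, and its inner carbon C9 bears the methyl group. The sulfenic acid carries an isobutyl group on S3, S3 is bonded to O2, and O2 bears H2. In the product C6 bears S3 and its own hydrogen, C9 bears the methyl group and the former H2, and C9-C6, triple in the alkyne, is drawn double; S3 keeps the isobutyl group and holds O2 as the sulfoxide oxygen, S3-O2 going from single to double, with one configuration drawn at sulfur. The geometries come from B3LYP-D3(BJ)/def2-SVP; the barriers, electronic energies in the gas phase, count from the separated molecules. From B3LYP-D3(BJ)/def2-SVP to B3LYP-D3(BJ)/def2-TZVP this step's barrier goes from 11.3 kcal/mol to 12.9 kcal/mol: by +1.6 kcal/mol. Eight of ten of the 338 steps of its class computed alike show a move between +1.2 kcal/mol and +2.8 kcal/mol, with a median of +1.7 kcal/mol: this step lies inside that span. For a next step of this class computed alike, add the class's median to its barrier at B3LYP-D3(BJ)/def2-SVP and allow 1.1 kcal/mol either way for the barrier at B3LYP-D3(BJ)/def2-TZVP: for eight of ten or more of the counted steps the allowance was enough. Left as it stands, this step's 11.3 kcal/mol at B3LYP-D3(BJ)/def2-SVP lies 1.6 kcal/mol from its barrier at B3LYP-D3(BJ)/def2-TZVP; adding the median gives 13.0 kcal/mol and leaves 0.1 kcal/mol: within the allowance. This step belongs to the 338 steps counted.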